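In `C[N-:2][N+:9]#[C:7]c1ccc(F)cc1.C1[CH:1]=[CH:5]1>>C[N:2]1[N:9]=[C:7](c2ccc(F)cc2)[C@H:1]2C[C@@H:5]12`, a methyl group sits on N2 and a para-fluorophenyl group on C7, and these two atoms are the ends of the three-atom chain N2, N9, C7 in `C[N-][N+]#Cc1ccc(F)cc1`. Facing it stands cyclopropene, `[CH:5]1=[CH:1]C1`, whose alkene carbons C1 and C5 each carry one hydrogen and are both bonded to the methylene carbon of the ring. As drawn, from left to right, this step is a 1,3-dipolar cycloaddition of a nitrile imine to an alkene.

The chain is drawn with formal charges: N2 bears the negative charge and N9 the positive charge, and N9 is joined to C7 by a triple bond. The fluorine stands para to the ring carbon bonded to C7. In the alkene partner, C1 and C5 are joined by the double bond of the three-membered ring, and the methylene carbon keeps its bonds to C1 and C5 on both sides of the arrow. Two bonds form. C7-C1 is a new bond between the aryl-bearing carbon and one alkene carbon. N2-C5 is a new bond between the methyl-bearing nitrogen and the other alkene carbon. C7-N9 drops to a double bond, and C1-C5 drops to a single bond. The drawn product is neutral, and its new five-membered ring, made of N2, N9, C7, C1 and C5, is fused to the three-membered ring through C1 and C5. N2 now bears the methyl group and C5, C7 bears the aryl group and a double bond to N9, and C1 and C5 are stereocentres, each with its hydrogen.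

Gas phase, electronic energies, barriers from the complex of the two partners; the geometries come from B3LYP-D3(BJ)/def2-SVP. The two molecules first bind to a complex that lies 4.3 kcal/mol below them at B3LYP-D3(BJ)/def2-SVP; the saddle point lies above that complex and 1.2 kcal/mol below the separated molecules: hence the barriers here count from the complex. One caution: in a basis of this size each partner borrows the other's basis functions once the two are close, which lowers the complex and the transition state by a few kcal/mol against the separated molecules (basis-set superposition). 3.1 kcal/mol at B3LYP-D3(BJ)/def2-SVP, 4.1 kcal/mol at B3LYP-D3(BJ)/def2-TZVP: this step's barrier moves by +1.0 kcal/mol between the two. The 285 steps of its class computed alike show +0.7 kcal/mol in the median for that change, eight of ten between +0.1 kcal/mol and +1.5 kcal/mol: this step lies inside that span. What to allow for on a next step of this class computed alike: 0.8 kcal/mol around the barrier at B3LYP-D3(BJ)/def2-SVP with the class's median added, as in eight of ten or more of these steps. For this step too the sum came within the allowance: 3.8 kcal/mol, 0.3 kcal/mol from its barrier at B3LYP-D3(BJ)/def2-TZVP; taken as it is, the barrier at B3LYP-D3(BJ)/def2-SVP misses that at B3LYP-D3(BJ)/def2-TZVP by 1.0 kcal/mol; this step is itself among the 285 steps counted.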